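`C[C:1]1=[CH:2][CH:5]=[CH:3][C@H:6]1[Si:8](C)(C)C>>C[C:1]1=[CH:6][C@H:3]([Si:8](C)(C)C)[CH:5]=[CH:2]1`

`C[Si:8](C)(C)[C@H:6]1[CH:3]=[CH:5][CH:2]=[C:1]1c1ccco1>>C[Si:8](C)(C)[C@@H:3]1[CH:6]=[C:1](c2ccco2)[CH:2]=[CH:5]1`

One class holds both reactions shown: taken from left to right as drawn, either one is a [1,5]-sigmatropic shift of a silyl group around a cyclopentadiene ring.

The single change between the two structures is the group on C1: the methyl member carries a methyl group there, the 2-furyl member a 2-furyl group. On the left-hand side of each reaction stands a five-membered carbon ring, a cyclopentadiene, with a trimethylsilyl group on C6, a ring carbon that also holds one hydrogen. On the right-hand side stands an isomer of that molecule, with the trimethylsilyl group on C3. The bond changes are the same in both members. Si8-C3 forms and Si8-C6 breaks. C6-C1 rises to a double bond, as does C5-C2, while C3-C5 drops to a single bond, and so does C2-C1. The changed group sits on C1, an atom that has two of these bonds. On the left-hand side C1 is next to C6, the carbon that bears silicon. On the right-hand side silicon is on C3, and C6 stands between C3 and C1, so the group is two bonds from the silicon-bearing carbon.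

Right-hand side less left-hand side, taken between the reactant and the product, each at its lowest located minimum: that is either member's reaction energy; the four reaction energies are electronic energies, computed for the gas phase; a difference of 1.0 kcal/mol or less is too close to call; above that, the lower reaction energy is the more negative or less positive one; structures are not part of the comparison: reactants and products are those optimised at B3LYP-D3(BJ)/def2-SVP for both levels.

Taken at B3LYP-D3(BJ)/def2-SVP, the reaction energy is -0.1 kcal/mol in the methyl member's case and 1.9 kcal/mol in the 2-furyl member's, so that the methyl member lies 2.0 kcal/mol lower.

The methyl member has a reaction energy of -0.5 kcal/mol at ωB97M-V/def2-TZVP, the 2-furyl member one of 1.1 kcal/mol; the two differ by 1.6 kcal/mol, with the methyl member the lower.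

The difference, the 2-furyl member's reaction energy less the methyl member's, is itself a reaction energy: that of a formal exchange, the 2-furyl member's reaction run forwards and the methyl member's run backwards.

As the level changes, the methyl member's reaction energy shifts by -0.4 kcal/mol, the 2-furyl member's by -0.8 kcal/mol; the difference between the two changes by 0.4 kcal/mol, from +2.0 kcal/mol to +1.6 kcal/mol.

For 132 pairs from 107 reactions of the class, the median sizes are 0.9 kcal/mol for the shift of a reaction energy and 0.9 kcal/mol for the change of a difference; in eight pairs out of ten the change stays at 1.6 kcal/mol or less; a lower member is named at B3LYP-D3(BJ)/def2-SVP in 112 pairs; at ωB97M-V/def2-TZVP that member stays lower in 106, gives way in none, and the call is too close in 6; this pair is part of that count.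

In the case of one more pair from this class, no correction is applied: the difference at B3LYP-D3(BJ)/def2-SVP is taken over at ωB97M-V/def2-TZVP, and eight times out of ten that misses by 1.6 kcal/mol or less; the lower member stays the lower in 106 of 112 pairs that can be ranked; here the difference is no steadier than a single reaction energy, whose median shift is 0.9 kcal/mol against 0.9 kcal/mol; the counts compare one setting with the other and give no verdict on either level.

Held against that rule, this pair's difference changes by 0.4 kcal/mol, within the rule's 1.6 kcal/mol; and the methyl member keeps the lower reaction energy from B3LYP-D3(BJ)/def2-SVP to ωB97M-V/def2-TZVP.

How often such an estimate holds was counted on some computed cases of the class; for further cases it may hold less often.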